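Exam question: for the step `CCOc1ccc[c:3]([N:5]=[N+:1]=[N-:4])[n:9]1>>CCOc1ccc[c:3]2[n:5][n:1][n:4][n:9]12`, which bonds change, how high is the barrier at each of three levels of theory, and how far does that number differ from level to level?

N9-N4 is the one bond that has to be made, and no bond has to be broken. C3 carries a chain of three nitrogens, N5, N1 and N4, with N5 attached to C3 and N4 at the free end. N9 and C3 are neighbours in the six-membered ring, and the ethoxy group stands on the other ring carbon next to N9. Joining N4 to N9 closes a new ring of five atoms: C3, N5, N1, N4 and N9. C3-N5, drawn single on the left, and N1-N4, drawn double on the left, both end up as bonds of that new ring. The step drawn here, read from left to right, is an azide-tetrazole ring closure.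

The saddle point and the minima on both sides were optimised at B3LYP-D3(BJ)/def2-SVP, and each other level below is a single point on those geometries. Three questions are open. How high does the saddle point stand above the reactant? What do the single points give for the same structures? What energy separates the reactant from the product? For the energies that come now, unless something else is named, an energy here is an electronic energy at B3LYP-D3(BJ)/def2-SVP in the gas phase and a barrier is counted from the reactant at its lowest located minimum.

The calculation gives a barrier of 23.4 kcal/mol in electronic energy above the reactant at its lowest located minimum at B3LYP-D3(BJ)/def2-SVP in the gas phase. The single points take one basis set after another. The first of them yields a barrier of 20.1 kcal/mol in electronic energy above the reactant at its lowest located minimum at B3LYP-D3(BJ)/6-31G(d)//B3LYP-D3(BJ)/def2-SVP in the gas phase. The second yields a barrier of 23.1 kcal/mol in electronic energy above the reactant at its lowest located minimum at B3LYP-D3(BJ)/def2-TZVP//B3LYP-D3(BJ)/def2-SVP in the gas phase.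

Now the two ends of the path, with the new ring closed on the right. On the optimised structures, the step carries a reaction energy of 9.2 kcal/mol in electronic energy between the reactant and the product, each at its lowest located minimum at B3LYP-D3(BJ)/def2-SVP in the gas phase. The first single point yields a reaction energy of 5.6 kcal/mol in electronic energy between the reactant and the product, each at its lowest located minimum at B3LYP-D3(BJ)/6-31G(d)//B3LYP-D3(BJ)/def2-SVP in the gas phase. The second yields a reaction energy of 8.5 kcal/mol in electronic energy between the reactant and the product, each at its lowest located minimum at B3LYP-D3(BJ)/def2-TZVP//B3LYP-D3(BJ)/def2-SVP in the gas phase.

What remains is the size of the difference in the barrier between each single point and the level of the geometry. For the first single point, set against B3LYP-D3(BJ)/def2-SVP, B3LYP-D3(BJ)/6-31G(d)//B3LYP-D3(BJ)/def2-SVP lowers the barrier, counted from the reactant at its lowest located minimum, by 3.3 kcal/mol; both barriers are in electronic energy in the gas phase. For the second, set against B3LYP-D3(BJ)/def2-SVP, B3LYP-D3(BJ)/def2-TZVP//B3LYP-D3(BJ)/def2-SVP moves the barrier, counted from the reactant at its lowest located minimum, by 0.3 kcal/mol: the two values count as about the same; both barriers are in electronic energy in the gas phase.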